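`C[Si](C)(C)O/[CH:3]=[CH:6]/[CH:9]=[CH2:7].N#C[C:1]#[C:2]C#N>>C[Si](C)(C)O[C@@H:3]1[CH:6]=[CH:9][CH2:7][C:1](C#N)=[C:2]1C#N`

`c1ccc(O/[CH:3]=[CH:6]/[CH:9]=[CH2:7])cc1.N#C[C:1]#[C:2]C#N>>N#C[C:1]1=[C:2](C#N)[C@@H:3](Oc2ccccc2)[CH:6]=[CH:9][CH2:7]1`

Each of the two reactions drawn here, read from left to right, is a Diels-Alder reaction with an alkyne as the dienophile.

What stays the same in both reactions is the alkyne and the four-carbon chain of the diene. The alkyne has a triple bond between C1 and C2, and each of these two carbons carries a cyano group. In the trimethylsiloxy member and in the phenoxy member alike, the diene is the chain C3, C6, C9, C7, with double bonds C6-C3 and C7-C9 joined by the single bond C9-C6, and C7 is a methylene end. Two bonds form in both members: C7-C1 and C3-C2. C7-C9 drops to a single bond, C6-C3 drops to a single bond, and C9-C6 rises to a double bond. C1-C2, a triple bond in the alkyne, is a double bond in the product. The one group that differs stands directly on C3, an atom of the new bond C3-C2. An oxygen is bonded to C3 in both members: in the trimethylsiloxy member it carries a silicon with three methyl groups, and in the phenoxy member it carries a phenyl ring. Each product is a ring of six carbons in the order C3, C6, C9, C7, C1, C2. C7 is the ring methylene, the cyano groups remain on C1 and C2, and C3 bears the oxygen substituent and one hydrogen.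

One set of geometries, from the gas phase, serves both media; all barriers here are electronic energies from one level, B3LYP-D3(BJ)/def2-SVP; the zero of both barriers is the separated molecules; at 1.0 kcal/mol or less a gap counts as too close to call. The trimethylsiloxy member's barrier stands at 3.3 kcal/mol and the phenoxy member's at 8.0 kcal/mol in the gas phase: the two lie 4.7 kcal/mol apart, and the trimethylsiloxy member has the lower barrier. In a conductor-like polarizable continuum model of toluene the barrier is 2.6 kcal/mol for the trimethylsiloxy member and 6.4 kcal/mol for the phenoxy member; between the two lies a gap of 3.8 kcal/mol, the trimethylsiloxy member being the lower. The trimethylsiloxy member's barrier moves by -0.7 kcal/mol from the gas phase to the conductor-like model of toluene, the phenoxy member's by -1.6 kcal/mol; the gap, the phenoxy member's barrier less the trimethylsiloxy member's, goes from +4.7 kcal/mol to +3.8 kcal/mol: a move of 0.9 kcal/mol. Taking the counted pairs of the class together, 210 pairs of 233 reactions, a gap moves by 0.2 kcal/mol in the median where a barrier moves by 0.3 kcal/mol (sizes alone), and by 0.5 kcal/mol or less in eight pairs of ten; of the 135 pairs with a called gap in the gas phase the order is the same in the conductor-like model of toluene for 126, the other way round for none and too close to call for 9; this pair is among those counted. If a further pair of this class is in question, what the gap is in the gas phase serves as the estimate in the conductor-like model of toluene, and eight of ten stay within 0.5 kcal/mol of that; the barriers themselves move somewhat further: 0.3 kcal/mol in the median against 0.2 kcal/mol, less than twice as far; what is counted is what the change of medium does to a pair's gap, not the error of the continuum model. The gap of this pair moves by 0.9 kcal/mol, which lies beyond the 0.5 kcal/mol that covers eight cases of ten; the order of the two holds, with the trimethylsiloxy member the lower in the gas phase as in the conductor-like model of toluene.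

How often such an estimate holds was counted on some computed cases of the class; for further cases it may hold less often.

On the same geometries the more reliable ωB97M-V/def2-TZVP gives gas-phase barriers of 10.8 kcal/mol for the trimethylsiloxy member and 13.7 kcal/mol for the phenoxy member.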